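In the reaction `NO[C:5]1([OH:4])C[CH:9]1N.O=[C:7]=[O:6]>>NO[C:5](C[CH:9](N)[C:7](=O)[OH:6])=[O:4]`, the ring carbon C5 carries a hydroxyl group and an aminooxy group, and its ring neighbour C9 carries an amino group and one hydrogen. A carbon-carbon bond forms, a hydrogen-oxygen bond forms, a carbon-carbon bond breaks, a hydrogen-oxygen bond breaks, a carbon-oxygen single bond becomes a double bond and a carbon-oxygen double bond becomes a single bond: this pattern the step shares with the other members of its class, steps that start from two molecules, all from a public data set, all recomputed alike. For the class it counts which bonds change and which of them share an atom, nothing else in the molecules; no member has more than 10 non-hydrogen atoms. The larger reactant is a cyclopropanol whose third ring atom is a methylene carbon. The aminooxy group is attached through its oxygen, and its nitrogen bears two hydrogens. C5 has two carbon neighbours and two oxygen neighbours, one of them O4, the hydroxyl oxygen that holds H4. Neither reactant carries a formal charge as drawn. The other reactant is carbon dioxide: C7 is its central carbon, and O6 is one of the two oxygens double-bonded to it. Between the two molecules, C9-C7 forms, joining the amino-bearing ring carbon to the carbon of carbon dioxide. C9-C5 breaks in the same step, and the three-membered ring opens. O4-H4 breaks and O6-H4 forms, which takes H4 from the hydroxyl oxygen to an oxygen of carbon dioxide. C5-O4 rises to a double bond, and C7-O6 drops to a single bond. At the saddle point the reacting atoms form a ring of six atoms, running through C9, C7, O6, H4, O4 and C5. The product is an open chain: C5 is now a carbonyl carbon, and C9 bears a new carboxylic acid group built on C7, with the former H4 on O6. Electronic energies in the gas phase, barriers from the separated molecules; both levels on geometries from B3LYP-D3(BJ)/def2-SVP. From B3LYP-D3(BJ)/def2-SVP to ωB97M-V/def2-TZVP this step's barrier goes from 23.7 kcal/mol to 33.2 kcal/mol: by +9.5 kcal/mol. That move has a median of +9.9 kcal/mol in its class (119 steps computed alike) and runs from +7.4 kcal/mol to +12.7 kcal/mol in eight of ten: this step lies inside that span. For a next step of this class computed alike, add the class's median to its barrier at B3LYP-D3(BJ)/def2-SVP and allow 2.8 kcal/mol either way for the barrier at ωB97M-V/def2-TZVP: in the class itself that held for eight of ten or more of the steps. This step's own barriers, 23.7 kcal/mol at B3LYP-D3(BJ)/def2-SVP and 33.2 kcal/mol at ωB97M-V/def2-TZVP, differ by 9.5 kcal/mol; with the median added the sum reads 33.6 kcal/mol and misses by 0.4 kcal/mol: within the allowance. This step is one of the 119 steps counted.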